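How high is the barrier of this step at each level of theory used, and what shift does each level bring against the level of the geometries?

In the reaction as drawn, `COC(OC)[C:8]1=[CH:6][CH2:7]C[CH2:5]1>>COC(OC)[C:8]1=[CH:5]C[CH:7]=[CH:6]1.[H][H]`, a carbon with two methoxy groups sits on C8, and C8 is joined to C6 by the ring double bond. The five-membered ring holds C8, C6, C7, C5 and one unlabelled methylene carbon, which links C7 to C5. C5 stands next to C8 and carries H5; C7 stands next to C6 and carries H7. Two bonds to hydrogen must break, C5-H5 and H7-C7, and one new bond forms, H7-H5. In the ring, C7-C6 rises to a double bond, C8-C5 rises to a double bond, and C6-C8 drops to a single bond.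

As drawn, from left to right, this step is a loss of dihydrogen from a five-membered ring (a 1,4-elimination across the ring).

How high does the saddle point of this change stand, and what does the reaction energy come to? The saddle point and the minima on both sides were optimised at B3LYP-D3(BJ)/def2-SVP in the gas phase, and every other level is a single point on those geometries. Unless something else is named, an energy here is an electronic energy at B3LYP-D3(BJ)/def2-SVP in the gas phase, and a barrier is counted from the reactant at its lowest located minimum. The optimised structures themselves have a 60.9 kcal/mol barrier in electronic energy above the reactant at its lowest located minimum at B3LYP-D3(BJ)/def2-SVP in the gas phase. For the step as a whole, the calculation gives a reaction energy in electronic energy between the separate, relaxed molecules of the two sides at B3LYP-D3(BJ)/def2-SVP in the gas phase that comes to 33.7 kcal/mol.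

What happens when the basis set alone is exchanged? On the same geometries the step now has a 63.8 kcal/mol barrier in electronic energy above the reactant at its lowest located minimum at B3LYP-D3(BJ)/6-31G(d)//B3LYP-D3(BJ)/def2-SVP in the gas phase, and the two sides are separated by a reaction energy in electronic energy between the separate, relaxed molecules of the two sides at B3LYP-D3(BJ)/6-31G(d)//B3LYP-D3(BJ)/def2-SVP in the gas phase that comes to 34.3 kcal/mol. Expressed as a shift, going from B3LYP-D3(BJ)/def2-SVP to B3LYP-D3(BJ)/6-31G(d)//B3LYP-D3(BJ)/def2-SVP, in electronic energy in the gas phase, raises the barrier, counted from the reactant at its lowest located minimum, by 2.8 kcal/mol.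

The next level keeps this basis set and leaves out the dispersion term. On those geometries the step comes to a 66.2 kcal/mol barrier in electronic energy above the reactant at its lowest located minimum at B3LYP/6-31G(d)//B3LYP-D3(BJ)/def2-SVP in the gas phase, paired with a reaction energy in electronic energy between the separate, relaxed molecules of the two sides at B3LYP/6-31G(d)//B3LYP-D3(BJ)/def2-SVP in the gas phase that comes to 32.7 kcal/mol. Against the starting level, going from B3LYP-D3(BJ)/def2-SVP to B3LYP/6-31G(d)//B3LYP-D3(BJ)/def2-SVP, in electronic energy in the gas phase, raises the barrier, counted from the reactant at its lowest located minimum, by 5.3 kcal/mol.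

What do the remaining functionals give? Staying with that basis set, another functional comes in. On the same geometries it yields a 67.6 kcal/mol barrier in electronic energy above the reactant at its lowest located minimum at M06-2X/6-31G(d)//B3LYP-D3(BJ)/def2-SVP in the gas phase, with a reaction energy in electronic energy between the separate, relaxed molecules of the two sides at M06-2X/6-31G(d)//B3LYP-D3(BJ)/def2-SVP in the gas phase that comes to 36.5 kcal/mol for the step. In terms of the shift, going from B3LYP-D3(BJ)/def2-SVP to M06-2X/6-31G(d)//B3LYP-D3(BJ)/def2-SVP, in electronic energy in the gas phase, raises the barrier, counted from the reactant at its lowest located minimum, by 6.6 kcal/mol.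

With that functional retained, the basis set is exchanged once again. On those geometries the step now has a 65.9 kcal/mol barrier in electronic energy above the reactant at its lowest located minimum at M06-2X/6-311+G(d,p)//B3LYP-D3(BJ)/def2-SVP in the gas phase, next to a reaction energy in electronic energy between the separate, relaxed molecules of the two sides at M06-2X/6-311+G(d,p)//B3LYP-D3(BJ)/def2-SVP in the gas phase that comes to 33.9 kcal/mol. The shift here is plain: going from B3LYP-D3(BJ)/def2-SVP to M06-2X/6-311+G(d,p)//B3LYP-D3(BJ)/def2-SVP, in electronic energy in the gas phase, raises the barrier, counted from the reactant at its lowest located minimum, by 5.0 kcal/mol.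

One level remains, and it shares its basis set with the level of the geometries while differing from it in the functional. On the same geometries the calculation arrives at a 66.6 kcal/mol barrier in electronic energy above the reactant at its lowest located minimum at ωB97X-D/def2-SVP//B3LYP-D3(BJ)/def2-SVP in the gas phase, beside a reaction energy in electronic energy between the separate, relaxed molecules of the two sides at ωB97X-D/def2-SVP//B3LYP-D3(BJ)/def2-SVP in the gas phase that comes to 37.4 kcal/mol. Finally, going from B3LYP-D3(BJ)/def2-SVP to ωB97X-D/def2-SVP//B3LYP-D3(BJ)/def2-SVP, in electronic energy in the gas phase, raises the barrier, counted from the reactant at its lowest located minimum, by 5.6 kcal/mol.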